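What could the forecaster see, and what was hidden from it? It had the two drawn structures, the reactant `C/[CH:8]=[C:3](/O)[C@:9](C)(N)[CH:2]=O` and the product `C[C@@H:8]([CH:2]=O)/[C:3](O)=[C:9](/C)N`, together with the list of bonds that change. It had no number of any calculation.

What do the drawings alone say? In the reactant the formyl carbon C2 is bonded to C9, a carbon that also bears a methyl group and an amino group. C3 bears the hydroxyl group and is double-bonded to C8. In the product C2 is bonded to C8. Between the two pictures C2-C8 forms and C9-C2 breaks. C9-C3 rises to a double bond, and C3-C8 drops to a single bond. The reacting atoms C2, C9, C3 and C8 make a ring of four at the saddle point.

How high should the barrier be? The forecaster reasoned that a carbon bridging both termini of a three-carbon unit binds only weakly to each, so that such a shift would be intrinsically costly. It thought the amino group on C9 would steady positive character there as C9-C2 loosens, and it thought the formyl group would steady the partly detached migrating fragment. The forecaster concluded that these helpers should bring the cost below that of an unassisted shift.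

Where should the saddle point lie? The forecaster argued that the two partial bonds are of one kind and that reactant and product would be alike in stability. A central and almost symmetric transition state was therefore expected, with the breaking bond guessed slightly longer than the forming one.

What has to be known first is the geometry. The calculation gives 1.94 Å for C2-C8 and 1.92 Å for C9-C2 at the transition state. Distances alone leave open how much bonding is there, and for that a convention is needed: by bond order is meant the Wiberg bond order in the IAO basis, by charge the IAO charge, at B3LYP-D3(BJ)/def2-SVP on the data set's geometries. The calculation then gives a C2-C8 bond order of 0.51 at the transition state and a C9-C2 bond order of 0.51. On how far each has come: C2-C8 has made 51% of its change in bond order, and C9-C2 has made 47% of its change in bond order. The migrating carbon shows a charge of 0.19 e on C2, beside a charge of 0.04 e on C9 and a charge of -0.19 e on C8.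

Next the energies, and what kind they are: unless something else is named, an energy here is an electronic energy at B3LYP-D3/TZVP in the gas phase, and a barrier is counted from the reactant as the data set optimised it on its own. The energies are the RGD1 data set's own, at B3LYP-D3/TZVP; the set assigned the saddle point to this reaction with a trained classifier and reports no path followed from it at a DFT level; bond orders and charges are ours, at B3LYP-D3(BJ)/def2-SVP on the data set's geometries. The calculation gives a 47.1 kcal/mol barrier in electronic energy at B3LYP-D3/TZVP in the gas phase (above the reactant as the data set optimised it on its own). Between the two sides it gives a reaction energy of -5.9 kcal/mol in electronic energy at B3LYP-D3/TZVP in the gas phase (between the molecules of the two sides, each as the data set optimised it on its own). At this level the calculation puts the product further below the reactant than the guess of similar stability suggested. For the way back it gives a reverse barrier of 52.9 kcal/mol in electronic energy at B3LYP-D3/TZVP in the gas phase (above the product as the data set optimised it on its own).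

Now the guesses, one at a time. On the height: the blind forecast of 38.0 kcal/mol for the barrier in electronic energy at B3LYP-D3/TZVP in the gas phase (above the reactant as the data set optimised it on its own) came out 9.1 kcal/mol too low. On the forming bond: the blind forecast of 2.10 Å for C2-C8 at the transition state came out 0.16 Å too long. On the breaking bond: the forecast of 2.15 Å for C9-C2 came out 0.23 Å too long. On the position of the saddle point: the blind forecast that the transition state would be central holds: this is a central transition state.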